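`Clc1ccccc1[CH2:8][C:1]Cl`

The bonds at stake are H8-C8, H8-C1 and C8-C1, and the atoms that carry them stand in the reactant `Clc1ccccc1[CH2:8][C:1]Cl`. H8-C8 has to break, H8-C1 has to form, and C8-C1 rises to a double bond. As drawn, C1 carries a chlorine and is joined to C8, with no further partner. C8 carries H8, a second hydrogen and a benzene ring, whose own chlorine sits on the ring atom next to the point of attachment. The ring and its chlorine keep all their bonds. H8 passes between two neighbouring carbon atoms, and in the end each of these carbons carries one hydrogen, C1 beside its chlorine and C8 beside the ring.

The fork lies in the arrangement around the new double bond. One path ends in the E-alkene `Cl/[CH:1]=[CH:8]/c1ccccc1Cl`, the other in the Z-alkene `[Cl:6]/[CH:1]=[CH:8]\c1ccccc1Cl`. In the E-alkene the chlorine on C1 and the ring on C8 stand on opposite sides of the double bond; in the Z-alkene they stand on the same side. On both paths H8-C8 breaks and H8-C1 forms, from one and the same reactant. What separates the paths is the name of the alkene they reach, with no difference in the drawn bonds that form and break.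

Any comparison of the paths needs a scale for bonds and charges. Bond orders are Wiberg bond orders in the IAO basis and charges are IAO charges, at B3LYP-D3(BJ)/def2-SVP. Several questions stay open. How high is the barrier on each path? Where does each transition state lie between reactant and alkene? Do the two transition states differ in how far the bonds have come, or in the charges on the reacting atoms? Do the two alkenes differ in reaction energy? And how do the barriers look on the method used for the geometries?

On each path H8 has to pass from C8 to C1 through a saddle point. Along the way to each alkene, the transition state is central in both paths.

Now the heights. Unless something else is named, an energy here is an electronic energy at ωB97M-V/def2-TZVP on geometries from B3LYP-D3(BJ)/def2-SVP in the gas phase, and a barrier is counted from the reactant at its lowest located minimum. For the two barriers, going from the E-alkene path to the Z-alkene path raises the barrier in electronic energy above the reactant at its lowest located minimum at ωB97M-V/def2-TZVP//B3LYP-D3(BJ)/def2-SVP in the gas phase by 1.7 kcal/mol, from 9.5 kcal/mol to 11.2 kcal/mol. On the fork itself, the E-alkene path is favoured over the Z-alkene path, of the paths computed.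

What, then, sets the two transition states apart? The place to look is the saddle point itself: how far H8-C8 and H8-C1 have changed, and what charge H8, C8 and C1 carry there. The two paths are about the same in the mean share of their change in bond order that the two forming and breaking bonds have made, the charge on H8, the charge on C8, the charge on C1 and the synchronicity, all at the transition state.

Next come the two alkenes. The reaction energy in electronic energy between the separate, relaxed molecules of the two sides at ωB97M-V/def2-TZVP//B3LYP-D3(BJ)/def2-SVP in the gas phase on the E-alkene path, -58.5 kcal/mol, and that on the Z-alkene path, -57.8 kcal/mol, are about the same.

The last question turns to the method used for the geometries. On that method, the barrier in electronic energy above the reactant at its lowest located minimum at B3LYP-D3(BJ)/def2-SVP in the gas phase on the Z-alkene path, 11.5 kcal/mol, is higher than that on the E-alkene path, 10.0 kcal/mol.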